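In `C[BH-:5](C)[O+:1]=[CH:3]Cc1ccc(Cl)cc1>>C[B:5](C)[O:1][CH2:3]Cc1ccc(Cl)cc1`, the bond H5-C3 has to be made and the bond B5-H5 has to be broken. As drawn, from left to right, this step is a hydride shift from boron to carbon in the Lewis adduct of a borane and a carbonyl compound. The reactant is a single molecule with two formal charges of opposite sign. B5 carries the formal negative charge and four substituents: two methyl groups, H5 and O1. O1 carries the formal positive charge and stands between B5 and C3, joined to C3 by a double bond. C3 has three neighbours: O1, one hydrogen and a methylene carbon. That methylene carbon links C3 to a six-membered benzene ring, and a chlorine atom sits on the ring carbon opposite the point of attachment. The carbonyl partner in the adduct is therefore an aldehyde, with C3 as its carbonyl carbon. B5 and C3 have no bond to each other, and O1 is the one atom between them, so H5 starts on one end of this three-atom chain and ends on the other. With the new H5-C3 bond in place, C3-O1 drops to a single bond. The product, `C[B:5](C)[O:1][CH2:3]Cc1ccc(Cl)cc1`, carries no formal charge: B5 has three substituents, the two methyl groups and O1, and C3 bears the former H5 beside its original hydrogen, O1 and the methylene carbon. The methyl groups, the methylene carbon and the chlorinated ring keep all their bonds as drawn. Geometries from B3LYP-D3(BJ)/def2-SVP; on them electronic energies in the gas phase, barriers from the reactant at its lowest located minimum. At B3LYP-D3(BJ)/def2-SVP this step's barrier is 11.2 kcal/mol, at ωB97M-V/def2-TZVP 10.1 kcal/mol: a move by -1.1 kcal/mol. The 120 steps of its class computed alike show -1.8 kcal/mol in the median for that change, eight of ten between -2.6 kcal/mol and -0.8 kcal/mol: this step lies inside that span. In eight of ten or more of these steps the class's median, added to the barrier at B3LYP-D3(BJ)/def2-SVP, gave the barrier at ωB97M-V/def2-TZVP to within 1.0 kcal/mol: on a next step of the class computed alike allow for that much. On this step itself 11.2 kcal/mol with the median added gives 9.4 kcal/mol, 0.7 kcal/mol from the 10.1 kcal/mol at ωB97M-V/def2-TZVP: within that allowance; without the median added the miss is 1.1 kcal/mol; this step is one of the 120 steps counted.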